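The question: for `c1c(cccc1-c1c2C[C@@H]3C([C@H](c2n[c:4](c1C#N)[O-:3])C3)(C)C)OC.[CH3:1][Br:6]>>c1(-c2c3c([C@@H]4C[C@@H](C4(C)C)C3)n[c:4](c2C#N)[O:3][CH3:1])cccc(OC)c1.[Br-:6]`, what is the barrier, and how long are O3-C1 and C1-Br6 in the transition structure?

The forecaster could see the structures and the bonds that change, and could see no energy, length or bond order of the calculation. In kind, the step is an SN2 attack on an alkyl halide by an aryloxide. In the substrate, O3 carries the negative charge and is bonded to C4. C4 is a ring carbon between the ring nitrogen and a carbon that bears the cyano group. The same ring holds an aryl group with a methoxy substituent and is fused to a bridged carbocycle with two methyl groups. The bromomethane holds C1 bonded to Br6. As drawn, O3-C1 forms and C1-Br6 breaks, and bromide stands alone on the product side.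

The forecaster pictured a direct attack of O3 on C1 from the back, with bromide leaving along the opposite axis. It reasoned that the groups remote from the methyl carbon should matter little. The forecaster argued that the charge on O3 was spread into the ring nitrogen and drawn off by the cyano group, and that this anion should be less nucleophilic than a simple alkoxide or a phenoxide. The saddle point would therefore lie close to the separated reactants in electronic energy, perhaps a little above them. The forecaster reasoned that joining two species into one should cost entropy at standard pressure. The forecaster inferred its barrier from these two terms. The forecaster expected C1-Br6 to be stretched beyond its normal length and O3-C1 to stay beyond its final length.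

Both geometries and energies come from OrbMol v2, a neural network potential. Gas-phase free energy (298 K and 1 atm, Grimme's treatment of low modes) is meant, counted from the separated molecules, unless said otherwise. The step carries a -1.6 kcal/mol reaction energy, between the isolated, relaxed molecules of both sides. The calculation finds a barrier of 16.0 kcal/mol. The blind forecast of 11.0 kcal/mol for the barrier proved 5.0 kcal/mol too low. A single starting conformer lies behind the barrier.

Now the transition state itself. Bond orders (Wiberg) and charges were taken from GFN2-xTB. The optimised structure shows an angle O3-C1-Br6 of 176° in the transition structure. Its bonds show a bond order of 0.33 for O3-C1 at the transition state and a bond order of 0.56 for C1-Br6, beside a bond order of 1.41 for C4-O3.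

Now the lengths, beginning on the bromine side. The bromomethane has a C1-Br6 separation of 1.96 Å at the reactant end of the path. Next comes C1-Br6 at 2.40 Å in the transition state. The forecast of 2.32 Å for C1-Br6 proved 0.08 Å too short.

On the oxygen side, the product has O3-C1 measuring 1.46 Å at the path's product end. Against it stands O3-C1 at 2.00 Å at the transition state. The guess of 2.01 Å for O3-C1 proved 0.01 Å too long. The potential was trained to match ωB97M-V/def2-TZVPD.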